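`C[C:5](C)=[N+:7]=[N-:4].C[C:2]([N+](=O)[O-])=[CH2:3]>>C[C:5]1(C)[N:7]=[N:4][C@@:2](C)([N+](=O)[O-])[CH2:3]1`

`C[C:5](C)=[N+:7]=[N-:4].C[C:2](C)=[CH2:3]>>C[C:5]1(C)[N:7]=[N:4][C:2](C)(C)[CH2:3]1`

As drawn, from left to right, either reaction is a 1,3-dipolar cycloaddition of a diazo compound to an alkene.

What stays the same in both reactions is the diazo compound: C5 carries two methyl groups and is double-bonded to N7, which is double-bonded to the terminal N4, with the positive formal charge on N7 and the negative one on N4. The alkene frame is also shared: a methylene end, C3, is double-bonded to C2, and C2 carries one methyl group. In both reactions C5-C3 forms and N4-C2 forms. C5-N7 drops to a single bond, and C3-C2 drops to a single bond. No bond in the drawing breaks. The one group changed sits on C2, an atom that receives a new bond: the nitro member has a nitro group there, attached through its nitrogen, and the methyl member has a second methyl group. Each product is a five-membered ring of C5, N7, N4, C2 and C3, with a double bond between the two nitrogens and two methyl groups on C5. In the product of the nitro member, C2 holds a methyl group and the nitro group and is a stereocentre, drawn as one configuration. In the product of the methyl member, C2 holds two methyl groups.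

The two barriers have the same kind of zero: the separated molecules; at 1.0 kcal/mol or less a gap counts as too close to call; the barriers are given in electronic energy, in the gas phase; both levels use one set of geometries, optimised at B3LYP-D3(BJ)/def2-SVP. For the nitro member the barrier at M06-2X/def2-TZVP is 4.4 kcal/mol, for the methyl member it is 15.2 kcal/mol, a gap of 10.8 kcal/mol with the nitro member as the lower. The nitro member's barrier stands at 3.6 kcal/mol and the methyl member's at 13.6 kcal/mol at ωB97M-V/def2-TZVP, a gap of 10.0 kcal/mol with the nitro member as the lower. The nitro member's barrier moves by -0.8 kcal/mol from M06-2X/def2-TZVP to ωB97M-V/def2-TZVP, the methyl member's by -1.6 kcal/mol; the gap between the two, counted as the methyl member's barrier less the nitro member's, changes from +10.8 kcal/mol to +10.0 kcal/mol, by 0.8 kcal/mol. Across 131 counted pairs of 148 reactions in this class, barriers move by 1.2 kcal/mol in the median, gaps by 0.3 kcal/mol, each taken without its sign; in eight of ten pairs the gap moves by 0.6 kcal/mol at most; counted over the 109 pairs whose gap is called at M06-2X/def2-TZVP: the same order at ωB97M-V/def2-TZVP in 108, the other order in none, too close to call in 1; this pair is one of those counted. Should a further pair of this class come up, the gap at ωB97M-V/def2-TZVP is estimated as the gap at M06-2X/def2-TZVP, plus or minus 0.6 kcal/mol in eight cases of ten; against a gap's 0.3 kcal/mol, a barrier's own median move is 1.2 kcal/mol: twice as much or more; what is counted is what the change of level does to a pair's gap, not the error of either level. The gap of this pair moves by 0.8 kcal/mol, which lies beyond the 0.6 kcal/mol that covers eight cases of ten; the pair's order holds: the nitro member has the lower barrier at M06-2X/def2-TZVP and at ωB97M-V/def2-TZVP.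

How often such an estimate holds was counted on some computed cases of the class; for further cases it may hold less often.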